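Every bond stays in place on both sides of this step, and the start and the end are drawn alike. You asked what it costs to carry the rings past each other in these examples: `C[C@H]1C([NH:7][c:2]2c([C@@H](c3ccc(cc3)Oc3ccccc3)S1)c(C)[n:5][n:8]2-[c:3]1[cH:4]ccc[c:9]1[O:1]C)=O`, case A, moving about N8-C3, and `COc1c(OC)c(OC)cc(-n2[n:13][c:15](-[c:10]3[c:12](ccc[cH:14]3)[O:16]C)[c:18]3c2ncc[cH:17]3)c1`, case B, moving about C10-C15.

In each the step is the passage of two linked aromatic rings through one plane. Both axes join a pyrazole ring to a benzene ring. The origin of the energies and geometries is the neural network potential OrbMol v2. The difference at the moving part lies in the pyrazole atom that holds the axis: nitrogen N8 in case A, carbon C15 in case B.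

Read the neighbours of each axis first, then follow them through the turn. Of the four atoms beside the axis of case A, C9 bears a methoxy group, C4 bears a hydrogen, C2 belongs to a fused ring and N5 is bare. That fused ring runs from C2 through an amide nitrogen, a carbonyl carbon, a carbon with a methyl group, a sulfur and a carbon with a phenoxyphenyl group, back to the pyrazole. The amide nitrogen carries H7, and H4 sits on C4. Going through the plane brings C2 of case A past C4 and N5 past C9. At the saddle point the twist about N8-C3 of case A comes to 3°; it is about 50° in the form it leaves and about 50° in the form it reaches. On the edge where C2 of case A faces C4, the closest contact at the saddle point is H7···H4 at 2.06 Å. Now follow H7 and the methoxy oxygen O1, which sit on opposite sides of the axis. The contact H7···O1 of case A is 2.1 Å in the form it leaves, 5.6 Å at the transition state and 2.8 Å in the form it reaches. The potential mimics ωB97M-V with def2-TZVPD.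

Turn to the other drawing with the same eye. Of the four atoms beside the axis of case B, C14 bears a hydrogen, C12 bears a methoxy group, N13 is bare and C18 belongs to a fused ring. That fused ring is a pyridine, and H17 sits on its carbon bonded to C18. Going through the plane brings C12 of case B past N13 and C14 past C18. The twist of one ring against the other of case B moves from about 50° through 0° at the saddle point to about 50°. At the transition state the torsion angle C12-C10-C15-C18 of case B comes to 180°. The oxygen O16 belongs to the methoxy group on C12, and H14 sits on C14. Where C12 of case B passes N13, the nearest approach is O16···N13 at 2.61 Å. Where C14 of case B passes C18, the nearest approach is H14···H17 at 1.85 Å. At the transition state C10-C15 of case B comes to 1.48 Å; it is 1.47 Å in the form it leaves and 1.47 Å in the form it reaches. In the form it leaves the angle C14-C10-C15 of case B is 119°, at the transition state 120°, in the form it reaches 119°. A single transition state was found in each molecule, and others may exist.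

With the geometry in hand, we can read the energies. Counting starts at the starting form, with gas-phase electronic energy. The computation finds a 13.4 kcal/mol barrier for case A and a 3.7 kcal/mol barrier for case B. Each barrier comes from one starting conformer only. Counted from the start, the final form of case A is 1.3 kcal/mol higher. The end of case B lies at 0.0 kcal/mol against the start, which counts as level. The barrier of case A is 9.7 kcal/mol higher than that of case B. Look again at the drawings: case A carries a methyl group on its pyrazole and a phenoxyphenyl group on its sulfur ring, and case B carries a benzene ring with methoxy groups on the nitrogen beside N13. These molecules differ in more than the groups next to the axis.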